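A: The problem as it is set. Given the rearrangement `C[C:2](C)([C:4]#N)[C:8](=O)[CH2:3]N>>C[C:2](C)([C:8](=O)[C:4]#N)[CH2:3]N`, how high is the barrier, and where between reactant and product does the transition state stand? The convention: barriers are counted from the reactant as the data set optimised it on its own; unless something else is named they are given in electronic energy, in the gas phase, at B3LYP-D3/TZVP. Bond orders and charges are ours, at B3LYP-D3(BJ)/def2-SVP on the geometries of the RGD1 data set; the energies are that set's own, at B3LYP-D3/TZVP; the set assigned the saddle point to this reaction with a trained classifier, and it reports no path followed from it at a DFT level.

B: Read the structures for me.

A: In the reactant, C2 is a quaternary carbon with two methyl groups, the cyano carbon C4 and the carbonyl carbon C8. C8 in turn bears the aminomethyl carbon C3. In the product the two groups have changed places. C2-C4 breaks and C8-C4 forms; C3-C8 breaks and C2-C3 forms. The bond between C2 and C8 is drawn on both sides, and the four reacting atoms make a ring of four atoms at the saddle point.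

B: What would one say about the cost from the drawing alone?

A: The forecaster reasoned that two strong sigma bonds would have to stretch while the new ones were only partly made. It reasoned that nothing external would help and that the amine should be a spectator. The forecaster thought the saturated carbon would be the awkward migrant, and it expected the demand for two shifts at once to put the cost above that of a single shift.

B: And the calculation?

A: The calculation gives a 71.9 kcal/mol barrier in electronic energy at B3LYP-D3/TZVP in the gas phase (above the reactant as the data set optimised it on its own). On the barrier: the blind forecast of 55.0 kcal/mol for the barrier in electronic energy at B3LYP-D3/TZVP in the gas phase (above the reactant as the data set optimised it on its own) came out 16.9 kcal/mol too low.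

B: What of the two sides against each other?

A: The calculation gives a 6.3 kcal/mol reaction energy in electronic energy at B3LYP-D3/TZVP in the gas phase (between the molecules of the two sides, each as the data set optimised it on its own). For the way back it gives a reverse barrier in electronic energy at B3LYP-D3/TZVP in the gas phase (above the product as the data set optimised it on its own) that comes to 65.6 kcal/mol.

B: Now the geometry. What did the forecaster make of the two forming contacts?

A: The forecaster argued that the cyano carbon could bridge with its pi system and would find the carbonyl carbon receptive. It therefore expected the contact of the cyano carbon to be the tighter one, and it expected the alkyl contact to be somewhat wider.

B: What does the saddle point show?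

A: The calculated saddle point has 2.63 Å for C2-C3 and 1.58 Å for C8-C4 and 2.11 Å for C2-C4 and 1.63 Å for C3-C8 at the transition state. On the alkyl contact: the forecast of 2.20 Å for C2-C3 came out 0.43 Å too short. On the cyano contact: the forecast of 1.98 Å for C8-C4 came out 0.40 Å too long.

B: Lengths are one thing. How far has each bond changed?

A: A word on definitions: charges are IAO charges and bond orders are Wiberg bond orders in the IAO basis, at B3LYP-D3(BJ)/def2-SVP on the data set's geometries. For the cyano pair: C8-C4 stands at 77% of its change in bond order at the transition state, and C2-C4 stands at 77% of its change in bond order. For the aminomethyl pair: C2-C3 stands at 4% of its change in bond order, and C3-C8 stands at 17% of its change in bond order.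

B: So how do the forming bonds compare?

A: At the transition state, C2-C3 is less advanced than C8-C4. Among the breaking bonds, at the transition state, C3-C8 is less advanced than C2-C4.

B: And over all four?

A: The calculation finds that the four forming and breaking bonds have made 44% of their change in bond order on average at the transition state, with a synchronicity of 0.50 at the transition state.

B: That bears on the second question.

A: The answer: a barrier of 71.9 kcal/mol in electronic energy at B3LYP-D3/TZVP in the gas phase (above the reactant as the data set optimised it on its own); a central transition state.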